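`C/[C:8](N)=[N:5]/O[C:4](O)=[O:2]`

The starting structure `C/[C:8](=[N:5]/[O:9][C:4](=O)O)[NH2:3]` carries several groups around a short chain. C8 bears a methyl group and the amino nitrogen N3, and it is doubly bonded to N5. N5 is bonded to O9, and O9 is bonded to C4, the carbon of a carboxy group that also holds a hydroxyl group and the carbonyl oxygen O2. From this one arrangement two paths depart.

On path 1, `C/[C:8](=[N:5]/[O:9][C:4](=O)O)[NH2:3]>>C[C-:8]=[N+:5]=[O:9].O=[C:4](O)[NH2:3]`, C4-N3 forms, while C8-N3 breaks and C4-O9 breaks. The amino group moves from C8 to C4, and two fragments result: `C[C-]=[N+]=O` and `NC(=O)O`. The reacting atoms form a ring of five atoms at the transition state. On path 2, `C/[C:8](N)=[N:5]/O[C:4](O)=[O:2]>>C[C:8]1(N)[O:2][C:4]2(O)O[N:5]21`, C4-N5 forms and C8-O2 forms. C4-O2 drops to a single bond and C8-N5 drops to a single bond. The reacting atoms form a ring of four atoms at the transition state, and the single product `CC1(N)OC2(O)ON12` is bicyclic.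

The forecaster reasoned that the amino nitrogen would be the most nucleophilic site of the molecule. It reasoned that this nitrogen could reach the carboxy carbon through a comfortable cyclic arrangement, and that a good leaving group would depart to give a stable acid fragment. The second path was expected to give up both double bonds and all conjugation while closing two small fused rings. The forecaster thought that such a product should lie high in energy, and that the transition state should lie above it. The forecaster judged that path 1 would have the lower barrier by a clear gap.

For the energies, what follows is electronic energy at ωB97M-V/def2-TZVP on geometries from B3LYP-D3(BJ)/def2-SVP in the gas phase wherever nothing else is named, with each barrier counted from the minimum at the reactant end of the path. On the choice between the two paths: the blind forecast that path 1 would have the lower barrier does not hold: the barrier in electronic energy above the minimum at the reactant end of the path at ωB97M-V/def2-TZVP//B3LYP-D3(BJ)/def2-SVP in the gas phase on path 2, 56.4 kcal/mol, is lower than that on path 1, 64.4 kcal/mol. As to the size of the gap, the blind forecast of 22.0 kcal/mol for the gap by which path 1 would lie below the other, both barriers taken in electronic energy above the minimum at the reactant end of the path at ωB97M-V/def2-TZVP//B3LYP-D3(BJ)/def2-SVP in the gas phase, came out 30.0 kcal/mol too large. Among the routes examined, path 2 is favoured over path 1, of the paths computed, and the barrier in electronic energy above the minimum at the reactant end of the path at ωB97M-V/def2-TZVP//B3LYP-D3(BJ)/def2-SVP in the gas phase of path 2 lies 8.0 kcal/mol below that of path 1.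

The verdict depends on the method, and only one of the two levels tried names this winner. At the level of the geometries, the calculation finds a barrier of 57.3 kcal/mol in electronic energy above the minimum at the reactant end of the path at B3LYP-D3(BJ)/def2-SVP in the gas phase on path 1. The other route has a barrier of 60.1 kcal/mol in electronic energy above the minimum at the reactant end of the path at B3LYP-D3(BJ)/def2-SVP in the gas phase on path 2.

What do the product sides show? Here the reaction energy in electronic energy between the minima at the two ends of the path at ωB97M-V/def2-TZVP//B3LYP-D3(BJ)/def2-SVP in the gas phase on path 1, 21.0 kcal/mol, is lower than that on path 2, 48.1 kcal/mol.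

The last question is how far the bonds have come at each saddle point. For this, the charges are IAO charges and the bond orders are of Wiberg's kind, in the IAO basis, at B3LYP-D3(BJ)/def2-SVP. On the position of the saddle points, the transition state is late in both paths. In the fragmentation, C4-N3 has made 81% of its change in bond order at the transition state of path 1, C8-N3 has made 61% of its change in bond order, and C4-O9 has made 86% of its change in bond order. In the ring closure, C4-N5 has made 89% of its change in bond order at the transition state of path 2, whereas C8-O2 has made 45% of its change in bond order. At the transition state of path 2, C4-N5 is further along than C8-O2. The charges on the reacting atoms of the fragmentation are 0.59 e on C4 at the transition state of path 1, -0.35 e on N3 and -0.46 e on O9. Those of the ring closure are 0.66 e on C4 at the transition state of path 2, -0.61 e on O2 and 0.40 e on C8.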